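For the step `CCOc1cc[c:9]([O:4]/[C:6](C(F)(F)F)=[N:7]/C)cc1>>CCOc1cc[c:9]([N:7](C)[C:6](C(F)(F)F)=[O:4])cc1`, how far along its path does the saddle point lie, and where does that place the step among the others of its class?

The bond C9-N7 has to form and the bond C9-O4 has to break; these are the two bonds that differ in their presence between the drawn structures. Beside them, O4-C6 rises to a double bond and C6-N7 drops to a single bond. The reactant `CCOc1cc[c:9]([O:4]/[C:6](=[N:7]/C)C(F)(F)F)cc1` is an aryl imidate: C9, a carbon of a benzene ring, carries O4, O4 is joined by a single bond to C6, and C6 is joined by a double bond to N7. The product `CCOc1cc[c:9]([N:7](C)[C:6](=[O:4])C(F)(F)F)cc1` is a tertiary amide: N7 carries C9, C6 and a methyl group, and C6 carries O4 as a carbonyl oxygen.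

The step drawn here, read from left to right, is a Chapman rearrangement.

The aryl group moves from O4 to N7. The atoms O4, C6 and N7 stay linked in that order from reactant to product. O4 goes from two neighbours to one, and N7 goes from two neighbours to three. C9 exchanges an oxygen neighbour for a nitrogen neighbour, and C6 exchanges its double bond to nitrogen for a double bond to oxygen. No hydrogen moves and no atom enters or leaves, so reactant and product are isomers, and both are drawn without formal charges.

As for what the reacting atoms bear, C6 carries a trifluoromethyl group on both sides of the arrow. N7 carries its methyl group on both sides as well. The two ring carbons next to C9 each bear a hydrogen. Opposite C9 on the ring stands an ethoxy group, and its oxygen and ethyl chain are the same in both structures. The ring stays intact from reactant to product.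

Counted from the minimum at the reactant end of the path, the energies are electronic, at B3LYP-D3(BJ)/def2-SVP in the gas phase; how far a bond has come is measured by the share made of its change in Wiberg bond order from end to end of the path. 45.8 kcal/mol up to the saddle point, -19.8 kcal/mol from end to end of the path. At the saddle point C9-N7 measures 1.95 Å (bond order 0.44) and C9-O4 measures 1.83 Å (bond order 0.48). On the mean the two forming and breaking bonds have come 48% of their way at the saddle point; the 111 steps of its class computed alike show a median of 46%, eight of ten between 45% and 47%: this step lies at the upper edge of that span, within a point of its end. Up to a reaction energy of -18.7 kcal/mol, their median, these steps make up the more downhill half, with saddle points at a median of 46%; the other half at 46%: within a point of each other: in this class the two halves do not part; this step is of the more downhill half. The 116 classes computed alike, cut in three by their median reaction energies: in the most downhill third (-107.7 kcal/mol to -31.9 kcal/mol) the classes' saddle points lie at a median of 27%, in the middle third at 40%, in the third at the uphill end (-6.0 kcal/mol to +37.8 kcal/mol) at 51%; this step's class, at -18.7 kcal/mol, is of the middle third; for related steps textbooks know this direction, the more downhill the earlier the saddle point, as the Hammond postulate. On a next step of this step's class allow for one point to either side of the class's median: eight of ten or more of its steps lie within that.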